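What sits on the reacting atoms can be read straight off the drawing of the step: `CCOC(=O)c1cccc(-[c:5]2[n:7][s:6][c:8](=O)[o:3]2)c1>>CCOC(=O)c1cccc([C:5]#[N+:7][S-:6])c1.O=[C:8]=[O:3]`. As drawn, from left to right, this step is a loss of carbon dioxide from a 1,3,4-oxathiazol-2-one to a nitrile sulfide.

The starting material `CCOC(=O)c1cccc(-[c:5]2[n:7][s:6][c:8](=O)[o:3]2)c1` has two rings joined by one single bond. One is a benzene ring carrying an ethyl ester group; the other is the oxathiazolone, a heterocycle of five atoms. Going round the heterocycle from the benzene side, the atoms are C5, N7, S6, C8 and O3, and O3 is bonded back to C5. C5 is the one ring atom with a carbon substituent: it bears the benzene ring, and on that ring the ester group stands meta to C5, with one ring carbon between the two points of attachment. N7 and S6 carry no substituent at all: N7 is bonded to C5 and S6, and S6 to N7 and C8. C8 bears a carbonyl oxygen outside the ring, so its three neighbours are S6, O3 and that oxygen. O3 bridges C5 and C8. No atom of the heterocycle carries a hydrogen. The ester group and the benzene ring are drawn the same on both sides of the arrow, and so is the bond from C5 to the benzene ring.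

Two bonds of the heterocycle break in this step: C5-O3 and S6-C8. These two share no atom, so the ring comes apart into two fragments, and no bond forms between atoms that were apart. One fragment is C8 with O3 and the carbonyl oxygen, which is carbon dioxide, `O=[C:8]=[O:3]`. C8-O3 rises to a double bond, and C8 ends with two double bonds to oxygen. The other fragment is the nitrile sulfide `CCOC(=O)c1cccc([C:5]#[N+:7][S-:6])c1`, made of C5, N7 and S6 with the benzene ring still on C5. C5-N7 is drawn there as a triple bond. N7 carries a formal positive charge and S6 a formal negative charge, and S6 now stands at the end of the chain, bonded to N7 alone.

Energies are electronic, at B3LYP-D3(BJ)/def2-SVP in the gas phase, counted from the minimum at the reactant end of the path; how far a bond has come means the share made of its change in Wiberg bond order between the path's two ends. 34.1 kcal/mol is the barrier, +8.7 kcal/mol the reaction energy. At the saddle point C5-O3 measures 2.05 Å (bond order 0.27) and S6-C8 measures 2.20 Å (bond order 0.52). 62%: so far, on the mean, the two breaking bonds have come at the saddle point; over 144 steps of the class, computed alike, the median is 62%, and the middle eight tenths run from 61% to 62%: this step lies at the upper edge of that span, within a point of its end. Up to a reaction energy of +8.4 kcal/mol, their median, these steps make up the less uphill half, with saddle points at a median of 62%; the other half at 62%: within a point of each other: in this class the two halves do not part; this step is of the more uphill half. Its class beside two others computed alike, in the order of their median reaction energies; each gives that median and the median of how far the bonds have come at the saddle points: 206 steps of the kind a loss of carbon dioxide from a dioxazolone to an isocyanate (the Lossen type): -46.1 kcal/mol, 45%; 53 steps of the kind a [2+2] cycloaddition of a ketene with an alkene to a cyclobutanone: -28.4 kcal/mol, 41%; this step's own class, 144 steps: +8.4 kcal/mol, 62%. In 100 of every 100 steps of this step's class the bond that stands in C5-O3's place is further along at the saddle point than the one in S6-C8's, in 0 the other way round; in 0 the two are level or no call can be made; in this step C5-O3 is the further along. Eight of ten or more of the steps of this step's class keep within one point of its median; allow for as much on a next step of the class. With the geometries unchanged, a better level, ωB97M-V/def2-TZVP, gives this step a barrier of 41.9 kcal/mol. ωB97M-V/def2-TZVP also gives this step a reaction energy of +17.6 kcal/mol, though it may overshoot there. At ωB97M-V/def2-TZVP the median reaction energy for this step's class would be about +17 kcal/mol in place of +8.4 kcal/mol.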